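Bonds to make and break in `C/[C:7](=[CH:4]/[CH:9]=[N:6]/c1ccco1)[O:5][SiH:2](C)C>>C[C:7](/[CH:4]=[CH:9]\[N:6](c1ccco1)[SiH:2](C)C)=[O:5]`: N6-Si2 forms, O5-Si2 breaks. Everything else is a reshuffle along the atoms between those two ends.

Left side, read slowly. C7 carries a methyl group and O5, and O5 carries Si2, which holds one hydrogen and two methyl groups. C7 is double-bonded to C4, C4 is joined by a single bond to C9, and C9 is double-bonded to N6. So the left side is a silyl enol ether at one end and an imine at the other. N6 has two neighbours: C9 and a carbon of a furan ring, the ring carbon next to the ring oxygen. The chain runs O5, C7, C4, C9, N6: five atoms, oxygen at one end, nitrogen at the other, with the silyl group on the oxygen end. As drawn, O5 and C9 stand on the same side of C4-C7.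

Right side. Si2 now stands on N6, still with its hydrogen and two methyl groups, and N6 has three neighbours: Si2, C9 and the furan carbon. O5 is a carbonyl oxygen on C7, so that end has become a methyl ketone. As drawn, C7 and N6 stand on the same side of C9-C4.

Bond by bond along the chain: C7-O5 rises to a double bond. C4-C7 drops to a single bond. C9-C4 rises to a double bond. N6-C9 drops to a single bond. The chain holds two double bonds on either side of the arrow: C4-C7 and N6-C9 on the left, C7-O5 and C9-C4 on the right. The furan ring and the methyl groups stand outside the list of changing bonds.

How high is the saddle point between these two structures?

No structure was relaxed in a solvent: each number there rests on single points at the gas-phase geometries and is set against the gas phase; energies are electronic, at B3LYP-D3(BJ)/def2-SVP, the barrier counted from the minimum at the reactant end of the path; 0.5 kcal/mol or less counts as about the same. The calculation finds a barrier of 8.0 kcal/mol in the gas phase. Acetonitrile lowers the barrier by 0.7 kcal/mol in the conductor-like model and lowers it by 0.9 kcal/mol in SMD. Toluene lowers the barrier by 0.4 kcal/mol in the conductor-like model and lowers it by 0.3 kcal/mol in SMD: both count as about the same as in the gas phase. In the conductor-like model the barrier comes out about the same in acetonitrile and in toluene: 0.3 kcal/mol apart. By charge is meant the IAO charge. The labelled atoms are silicon Si2, oxygen O5, nitrogen N6 and the carbons C4, C7 and C9, and the bonds changing at them are N6-Si2, O5-Si2, C9-C4, C7-O5, N6-C9 and C4-C7. At the transition state the labelled atoms bear about as much charge, signs aside, as at the reactant end of the path. Take 100 steps computed alike whose labelled atoms bear about as much charge, signs aside, at the transition state: acetonitrile in the conductor-like model lowers the barrier in 48 of them, leaves it about the same in 35 and raises it in 17; this step is among the 48 with the lower barrier; in SMD acetonitrile lowers this step's barrier.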